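The fluoro member: `O=[C:9]=[CH:3]F.C1CC1[CH:8]=[O:2]>>O=[C:9]1[C@H:3](F)[C@H:8](C2CC2)[O:2]1`

The chloro member: `O=[C:9]=[CH:3]Cl.C1CC1[CH:8]=[O:2]>>O=[C:9]1[C@H:3](Cl)[C@H:8](C2CC2)[O:2]1`

Each of the two reactions drawn here, read from left to right, is a [2+2] cycloaddition of a ketene with a carbonyl compound to a beta-lactone.

One atom is all that changes between the two structures: the fluoro member has fluorine on C3 of the ketene, and the chloro member has chlorine on that carbon. Everything else is shared. Each ketene has C3, bearing one hydrogen, doubly bonded to C9, and C9 doubly bonded to an oxygen. The partner in both reactions is an aldehyde whose carbonyl carbon C8 is doubly bonded to O2 and attached to a three-membered carbon ring. In both members, two bonds form: C3-C8 and C9-O2. C3-C9 drops to a single bond. C8-O2 drops to a single bond as well. The changed group sits directly on a reacting atom, C3, one end of the new C3-C8 bond. Each product is a four-membered ring of C3, C8, O2 and C9; C9 keeps its outer oxygen as a carbonyl group, C3 keeps its halogen, and C8 keeps the three-membered ring.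

Both members' barriers are counted from the separated molecules; the kind of energy and the level stay the same throughout: electronic energy, at B3LYP-D3(BJ)/def2-SVP; no lower barrier is named where the two lie within 1.0 kcal/mol; no structure is optimised anew in the solvent model: the geometries are the gas-phase ones.

The fluoro member comes to a barrier of 12.7 kcal/mol in the gas phase, the chloro member to one of 14.5 kcal/mol, a gap of 1.8 kcal/mol with the fluoro member as the lower.

In a conductor-like polarizable continuum model of acetonitrile, the fluoro member has a barrier of 10.3 kcal/mol and the chloro member one of 12.9 kcal/mol; the gap is 2.6 kcal/mol, and the lower barrier is the fluoro member's.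

The change from the gas phase to the conductor-like model of acetonitrile moves the fluoro member's barrier by -2.4 kcal/mol and the chloro member's by -1.6 kcal/mol; with its sign, as the chloro member's barrier less the fluoro member's, the gap reads +1.8 kcal/mol and then +2.6 kcal/mol: a move of 0.8 kcal/mol.

For the 455 pairs counted in this class, which 355 reactions make up, the median size of a barrier's move is 0.9 kcal/mol, that of a gap's move 0.7 kcal/mol; 1.5 kcal/mol or less is the move of eight gaps in ten; among the 332 pairs with a called gap in the gas phase the order is the same in the conductor-like model of acetonitrile for 306, the other way round for 5 and too close to call for 21; the count takes in this pair too.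

When a further pair of the class is taken up, the gap in the gas phase carries over to the conductor-like model of acetonitrile as it is, within 1.5 kcal/mol in eight cases of ten; a single barrier moves further, though by less than twice as much: 0.9 kcal/mol in the median against 0.7 kcal/mol; how true the continuum model is lies outside these numbers.

This pair's gap moves by 0.8 kcal/mol, within the allowance of 1.5 kcal/mol; and the order stands: the lower barrier is the fluoro member's in the gas phase and in the conductor-like model of acetonitrile.

How often such an estimate holds was counted on some computed cases of the class; for further cases it may hold less often.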